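Start with what the drawing of `c1ccc([C:7]([S:5][CH2:1][CH:4]=[CH2:2])=[CH2:9])cc1` shows. Sulfur S5 is the hinge: on one side it is bonded to the methylene carbon C1 of an allyl group, whose C4 carries a double bond to the terminal methylene C2. On the other side it is bonded to C7, which bears a phenyl ring and a double bond to the terminal methylene C9. The two free ends, C2 and C9, carry only hydrogen atoms.

Which bonds must change to reach `c1ccc([C:7](=[S:5])[CH2:9][CH2:2][CH:4]=[CH2:1])cc1`? C9-C2 forms and S5-C1 breaks. In the drawn structures C7-S5 rises to a double bond and C1-C4 rises to a double bond, while C9-C7 drops to a single bond and C4-C2 drops to a single bond. The phenyl ring stays on C7, which becomes the carbon of the thiocarbonyl group.

Where is the fork? The six reacting atoms C1, C4, C2, C9, C7 and S5 close into a ring of six atoms at the transition state, and that ring can take two shapes. One path goes by the name chair, the other by the name boat. The bonds that change and the product as drawn are the same on both.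

What would one expect from the structures alone? The forecaster reasoned that a chair array would keep the partial bonds at the two ends staggered. It reasoned that the boat would stack the two unsaturated fragments over one another, and that this should add repulsion across the ring. The long bonds to sulfur were expected to soften the penalty of the boat. To the forecaster the phenyl group on C7 should lie outside the reacting ring in either shape, and it thought that the group would not reverse the order. The forecaster expected that the chair path would have the lower barrier, by a gap that should be smaller than in an all-carbon shift.

Before any energy, the convention: what follows is electronic energy at ωB97M-V/def2-TZVP on geometries from B3LYP-D3(BJ)/def2-SVP in the gas phase wherever nothing else is named, with each barrier counted from the reactant at its lowest located minimum. On the order of the two barriers, the blind forecast that the chair path would have the lower barrier holds: the barrier in electronic energy above the reactant at its lowest located minimum at ωB97M-V/def2-TZVP//B3LYP-D3(BJ)/def2-SVP in the gas phase on the boat path, 31.9 kcal/mol, is higher than that on the chair path, 25.8 kcal/mol.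

How wide is the gap between them? In the calculation, the barrier in electronic energy above the reactant at its lowest located minimum at ωB97M-V/def2-TZVP//B3LYP-D3(BJ)/def2-SVP in the gas phase of the chair path lies 6.1 kcal/mol below that of the boat path. The blind forecast of 4.0 kcal/mol for the gap by which the chair path would lie below the other, both barriers taken in electronic energy above the reactant at its lowest located minimum at ωB97M-V/def2-TZVP//B3LYP-D3(BJ)/def2-SVP in the gas phase, came out 2.1 kcal/mol too small. The verdict on the fork follows: the chair path is favoured over the boat path, of the paths computed.

Does the product side tell the paths apart? As computed, the reaction energy in electronic energy between the separate, relaxed molecules of the two sides at ωB97M-V/def2-TZVP//B3LYP-D3(BJ)/def2-SVP in the gas phase on the boat path, -2.3 kcal/mol, and that on the chair path, -2.5 kcal/mol, are about the same.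

What then sets the two saddle points apart? A word on the yardstick comes in here: bond orders are Wiberg bond orders in the IAO basis, at B3LYP-D3(BJ)/def2-SVP. Taking the position along the path, the transition state is central in both paths, and the mean share of their change in bond order that the two forming and breaking bonds have made at the boat transition state, 49%, and that at the chair transition state, 47%, are about the same.

How is that change shared between the two bonds on the chair path? There C9-C2 has covered 46% of the way to its product bond order at the chair transition state and S5-C1 has covered 48% of the way to its product bond order. S5-C1 and C9-C2 are about equally far along at the chair transition state.

And bond by bond across the two shapes? For the new carbon-carbon bond, the share of its change in bond order that C9-C2 has made at the boat transition state, 40%, is smaller than that at the chair transition state, 46%. For the bond from sulfur to the allyl carbon, the share of its change in bond order that S5-C1 has made at the boat transition state, 57%, is larger than that at the chair transition state, 48%. Gathered into one index, the synchronicity at the boat transition state, 0.83, is smaller than that at the chair transition state, 0.97.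

What does the level of the geometries itself say about the two barriers? There, the barrier in electronic energy above the reactant at its lowest located minimum at B3LYP-D3(BJ)/def2-SVP in the gas phase on the chair path, 19.1 kcal/mol, is lower than that on the boat path, 23.9 kcal/mol.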